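`[N-:4]=[N+:9]=[O:6].C/[CH:5]=[CH:2]/C1CCC1>>C[C@@H:5]1[N:4]=[N:9][O:6][C@H:2]1C1CCC1`

`[N-:4]=[N+:9]=[O:6].C/[CH:5]=[CH:2]/CC#N>>C[C@H:5]1[N:4]=[N:9][O:6][C@@H:2]1CC#N`

Read from left to right, both reactions drawn here are of one class: each is a 1,3-dipolar cycloaddition of nitrous oxide to an alkene.

One group separates the two structures: the cyclobutyl member carries a cyclobutyl ring on C2 of the alkene, and the cyanomethyl member carries a cyanomethyl group there, a methylene bearing a cyano group. In the cyclobutyl member a carbon of the four-membered ring is bonded directly to C2; in the cyanomethyl member the methylene carbon is, and the cyano group stands one carbon removed from C2. The varied group therefore sits on a reacting atom, one of the two carbons of the double bond. The rest of the alkene is common to both: C5 bears a methyl group and a hydrogen, C2 bears a hydrogen, and the double bond is drawn trans. The partner in both is nitrous oxide, a chain of three atoms, N4, N9 and O6, drawn with a formal negative charge on N4 and a formal positive charge on N9. Two bonds form: O6-C2 closes at one end of the chain, and N4-C5 closes at the other. C2-C5 drops to a single bond, and O6-N9 drops to a single bond. Each product is a five-membered ring running O6, N9, N4, C5, C2, with the methyl group on C5 and the varied group on C2, and both of these carbons are now stereocentres.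

The barriers are given in electronic energy, in the gas phase; either member's barrier starts from the separated molecules; a gap is called only where it is larger than 1.0 kcal/mol; no structure is optimised anew for either level: the geometries are those of B3LYP-D3(BJ)/def2-SVP.

For the cyclobutyl member the barrier at B3LYP-D3(BJ)/def2-SVP is 22.3 kcal/mol, for the cyanomethyl member it is 24.8 kcal/mol: the cyclobutyl member has the lower barrier, by 2.5 kcal/mol.

At ωB97M-V/def2-TZVP the calculation gives 27.7 kcal/mol for the cyclobutyl member and 30.2 kcal/mol for the cyanomethyl member; the gap is 2.5 kcal/mol, and the lower barrier is the cyclobutyl member's.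

Between B3LYP-D3(BJ)/def2-SVP and ωB97M-V/def2-TZVP the two barriers move by +5.4 kcal/mol (the cyclobutyl member) and +5.4 kcal/mol (the cyanomethyl member); the gap, the cyanomethyl member's barrier less the cyclobutyl member's, stays at +2.5 kcal/mol: unchanged to the tenth.

Taking the counted pairs of the class together, 214 pairs of 201 reactions, 5.4 kcal/mol is the median size of a barrier's move and 0.4 kcal/mol that of a gap's; eight of ten gaps move by 0.9 kcal/mol or less; where the gap is called at B3LYP-D3(BJ)/def2-SVP, in 120 pairs, the order holds at ωB97M-V/def2-TZVP in 100, turns in none and is too close to call in 20; this pair is among those counted.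

With a further pair of the class in view, take the gap at B3LYP-D3(BJ)/def2-SVP as the estimate of the gap at ωB97M-V/def2-TZVP, usually to within 0.9 kcal/mol; against a gap's 0.4 kcal/mol, a barrier's own median move is 5.4 kcal/mol: twice as much or more; these numbers leave aside how near either level comes to the truth.

Worked on this pair: a move of 0.0 kcal/mol, within the allowance of 0.9 kcal/mol; the order of the two holds, with the cyclobutyl member the lower at B3LYP-D3(BJ)/def2-SVP as at ωB97M-V/def2-TZVP.

How often such an estimate holds was counted on some computed cases of the class; for further cases it may hold less often.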